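`[H]/N=[CH:2]/[N:5](N)[C:1](=C)[NH:4]C`

Four atoms carry the whole event: C1, N4, C2 and N5 form a ring of four reacting atoms at the saddle point. What has to happen inside that ring? The reactant `[H]/N=[CH:2]/[N:5](N)[C:1](=C)[NH:4]C` holds N5 between two carbons, the imine carbon C2 on one side and the alkene-bearing C1 on the other, and C1 also carries the methylamino nitrogen N4. The products are `[H]/N=[CH:2]/[NH:4]C` and `C=[C:1]=[N:5]N`. Reading one side against the other, N4-C2 forms, N5-C2 breaks and N4-C1 breaks, while N5-C1 rises to a double bond. The methylamino group thus changes places with the hydrazine nitrogen at C2, and C1 leaves with N5 as part of a cumulated chain.

That much the drawings tell. They are silent on the cost. How high is the saddle point above the reactant minimum, and how does the answer depend on the level that is asked? Before any energy can be quoted, its terms have to be fixed: the level is B3LYP-D3(BJ)/def2-SVP in the gas phase and the energies are given in electronic energy, unless something else is named; a barrier is counted from the minimum at the reactant end of the path.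

With the saddle point and the minima on both sides optimised there, the calculation finds a barrier of 79.5 kcal/mol in electronic energy above the minimum at the reactant end of the path at B3LYP-D3(BJ)/def2-SVP in the gas phase. And what lies at the other end of the path? The products' side is reached with a reaction energy in electronic energy between the minima at the two ends of the path at B3LYP-D3(BJ)/def2-SVP in the gas phase that comes to 24.7 kcal/mol.

Now the sceptic's real question: what do single points at other levels say on those same optimised structures? Take the level nearest in name to begin with. It yields a barrier of 80.2 kcal/mol in electronic energy above the minimum at the reactant end of the path at B3LYP/def2-SVP//B3LYP-D3(BJ)/def2-SVP in the gas phase. Set against the geometry's own level, in electronic energy in the gas phase, the change from B3LYP-D3(BJ)/def2-SVP to B3LYP/def2-SVP//B3LYP-D3(BJ)/def2-SVP moves the barrier, counted from the minimum at the reactant end of the path, by 0.6 kcal/mol, which counts as about the same. For the two ends of the path this level returns a reaction energy in electronic energy between the minima at the two ends of the path at B3LYP/def2-SVP//B3LYP-D3(BJ)/def2-SVP in the gas phase that comes to 23.8 kcal/mol.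

What remains is the level with another name throughout. Here the single points give a barrier of 74.2 kcal/mol in electronic energy above the minimum at the reactant end of the path at M06-2X/def2-TZVP//B3LYP-D3(BJ)/def2-SVP in the gas phase, and alongside it stands a reaction energy in electronic energy between the minima at the two ends of the path at M06-2X/def2-TZVP//B3LYP-D3(BJ)/def2-SVP in the gas phase that comes to 22.5 kcal/mol. How does that barrier stand against the starting value? The computed answer is that in electronic energy in the gas phase, the change from B3LYP-D3(BJ)/def2-SVP to M06-2X/def2-TZVP//B3LYP-D3(BJ)/def2-SVP lowers the barrier, counted from the minimum at the reactant end of the path, by 5.3 kcal/mol.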